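`C[Si](C)(C)[C:6]1=[CH:4][C@@H:3](C)[S:9](=O)(=O)[CH2:7]1>>C[Si](C)(C)[C:6](/[CH:4]=[CH:3]/C)=[CH2:7].O=[S:9]=O`

`C[C@H:3]1[CH:4]=[C:6](C2CCC2)[CH2:7][S:9]1(=O)=O>>C/[CH:3]=[CH:4]/[C:6](C1CCC1)=[CH2:7].O=[S:9]=O`

The two reactions shown share their class: either one, taken from left to right as drawn, is a cheletropic loss of sulfur dioxide from a 3-sulfolene to a diene.

The single change between the two structures is the group on C6: the trimethylsilyl member carries a trimethylsilyl group there, bound through silicon, and the cyclobutyl member a cyclobutyl group, bound through one carbon of its four-membered ring. On the left-hand side of each reaction stands one molecule, a five-membered ring of S9, C3, C4, C6 and C7, with two oxygens on S9, a methyl group on C3 and a double bond between C4 and C6. On the right-hand side stand two molecules: sulfur dioxide, which holds S9, and an open-chain diene, which holds the four carbons C3, C4, C6 and C7. In both members C3-S9 and C7-S9 break, and the ring is gone. C3-C4 rises to a double bond, C6-C7 rises to a double bond, and C4-C6 drops to a single bond. The changed group stands on C6 on both sides: on an atom whose bonds change, and bonded to C7, an atom of the breaking bond C7-S9. On the right-hand side C6 is an inner carbon of the diene, bearing the methylene end C7.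

The level B3LYP-D3(BJ)/def2-SVP and electronic energy are common to the four reaction energies; lower means further towards the negative; at 1.0 kcal/mol or less apart, two reaction energies are too close to call; the same structures, those optimised in the gas phase, are used in both media; one definition serves both members: right-hand side less left-hand side, taken between the separate, relaxed molecules of the two sides.

The reaction energies in the gas phase are 11.1 kcal/mol (the trimethylsilyl member) and 10.0 kcal/mol (the cyclobutyl member): the cyclobutyl member is lower in reaction energy by 1.1 kcal/mol.

The trimethylsilyl member has a reaction energy of 14.6 kcal/mol in a conductor-like polarizable continuum model of acetonitrile, the cyclobutyl member one of 13.3 kcal/mol; the two differ by 1.3 kcal/mol, with the cyclobutyl member the lower.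

On paper, the cyclobutyl member's reaction forwards and the trimethylsilyl member's backwards add up to an exchange, whose energy is the cyclobutyl member's reaction energy less the trimethylsilyl member's.

On going from the gas phase to the conductor-like model of acetonitrile the reaction energy of the trimethylsilyl member shifts by +3.5 kcal/mol, the one of the cyclobutyl member by +3.3 kcal/mol; the difference reads -1.1 kcal/mol in the gas phase and -1.3 kcal/mol in the conductor-like model of acetonitrile and so changes by 0.2 kcal/mol.

In this class, where 365 pairs of 285 reactions are counted, a reaction energy shifts by 3.2 kcal/mol in the median, a difference by 0.5 kcal/mol (sizes only); eight in ten differences change by 0.9 kcal/mol at most; 269 pairs can be ranked in the gas phase, and in the conductor-like model of acetonitrile the ranking is unchanged in 258, reversed in none and lost, as too close, in 11; this pair is part of that count.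

For a pair of the class that was not counted, take the difference in the conductor-like model of acetonitrile to be its value in the gas phase: within 0.9 kcal/mol of that value eight times out of ten; the ranking is kept in 258 of 269 ranked pairs; for a single reaction energy the median shift is 3.2 kcal/mol, two times the difference's 0.5 kcal/mol or more; whether the continuum model is right in itself, these counts do not say.

In this pair the difference changes by 0.2 kcal/mol, within the rule's 0.9 kcal/mol; the ranking is the same both times: the cyclobutyl member lies lower in the gas phase and in the conductor-like model of acetonitrile.

How often such an estimate holds was counted on some computed cases of the class; for further cases it may hold less often.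

On the same geometries the more reliable ωB97M-V/def2-TZVP gives gas-phase reaction energies of +20.0 kcal/mol for the trimethylsilyl member and +18.8 kcal/mol for the cyclobutyl member.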